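As drawn, `O=c1o[cH:9][cH:1][cH:5][cH:2]1.CCS[CH:8]=[CH2:4]>>CCS[C@@H:8]1[C@H:2]2C(=O)O[C@H:9]([CH:1]=[CH:5]2)[CH2:4]1` brings two partners together. In the ring partner, C9 carries the ring oxygen, C2 stands next to the carbonyl carbon, and C1 and C5 lie between these two carbons. In the alkene partner, C8 bears the sulfur of the ethylsulfanyl group and C4 is a methylene end.

As drawn, from left to right, this step is a Diels-Alder reaction of a 2-pyrone with an alkene.

The new bonds are C2-C8 and C9-C4. C8-C4, C9-C1 and C2-C5 drop to single bonds and C5-C1 rises to a double bond.

The forecaster reasoned that the pyrone ring would be electron-poor and that the sulfur-bearing alkene would be electron-rich. It reasoned that the sulfur lone pair would make C4 the nucleophilic end, and that C8 could wait. C9-C4 should therefore be the more advanced bond, with C2-C8 lagging. The forecaster judged sulfur to be a moderate donor, so the path should run in one stage with both bonds partly formed. The forecaster reasoned that disturbing the ring would raise the barrier and that the polar match would lower it. The transition state should sit roughly midway along the path.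

For the calculation, energies are given in electronic energy at B3LYP-D3(BJ)/def2-SVP in the gas phase, unless something else is named, and a barrier is counted from the complex of the two partners. Throughout, the charges are IAO charges and the bond orders are of Wiberg's kind, in the IAO basis.

Where on the path does the transition state lie? The transition state lies at 36% of the stretch of the path in which the bonds change. The bonds to read there are C2-C8 and C9-C4. 36% into the stretch of the path in which the bonds change, the electronic energy at B3LYP-D3(BJ)/def2-SVP in the gas phase stands at 20.4 kcal/mol above the complex of the two partners; C2-C8 is 2.73 Å long (bond order 0.20), C9-C4 is 1.90 Å long (0.55). As to position, the blind forecast that the transition state would be central does not hold: the two forming bonds have made 39% of their change in bond order at the transition state, on average: by that measure (under 40% early, over 60% late) it is early; where it lies on the way, in per cent of the stretch, is another measure.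

For the height of the climb, the calculation returns a barrier in electronic energy above the complex of the two partners at ωB97M-V/def2-TZVP//B3LYP-D3(BJ)/def2-SVP in the gas phase that comes to 24.0 kcal/mol. Beside it stands a barrier in electronic energy above the complex of the two partners at B3LYP-D3(BJ)/def2-SVP in the gas phase that comes to 20.4 kcal/mol. The blind forecast of 20.0 kcal/mol for the barrier in electronic energy above the complex of the two partners at B3LYP-D3(BJ)/def2-SVP in the gas phase lies 0.4 kcal/mol under the calculated value and counts as a hit.

Do C2-C8 and C9-C4 change together or one after the other? The blind forecast that C9-C4 would change before C2-C8 along the path holds: along the path C2-C8 lags behind C9-C4. Bond by bond, C9-C4 reaches half of its change at 33% of the stretch of the path in which the bonds change, while C2-C8 reaches half of its change at 63% of that stretch. The shape of the profile: the blind forecast that the path would run in one stage holds: the path runs in one stage.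

The same two bonds, C2-C8 and C9-C4, are the ones to read at the next point. 98% into the stretch of the path in which the bonds change, the electronic energy at B3LYP-D3(BJ)/def2-SVP in the gas phase stands at 8.9 kcal/mol below the complex of the two partners; C2-C8 is 1.78 Å long (bond order 0.85), C9-C4 is 1.55 Å long (0.97). The point at 98% of that stretch is not the path's end: its energy stands 9.4 kcal/mol above the minimum at the product end of the path. The step as a whole has a reaction energy in electronic energy between the minima at the two ends of the path at B3LYP-D3(BJ)/def2-SVP in the gas phase that comes to -18.3 kcal/mol.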